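`C/[CH:5]=[CH:9]/[CH:6]=[CH:4]/C#N.N#C[CH:7]=[CH2:8]`

Before any number is trusted, it helps to ask what is being counted. Six atoms make up the ring in which the bonds change: C5, C9, C6 and C4 of the diene `C/[CH:5]=[CH:9]/[CH:6]=[CH:4]/C#N`, and C7 and C8 of its partner `[CH2:8]=[CH:7]C#N`. C5-C7 forms and C4-C8 forms, which closes the six-membered carbocycle of `C[C@H:5]1[CH:9]=[CH:6][C@@H:4](C#N)[CH2:8][C@@H:7]1C#N`. C9-C6 rises to a double bond. C5-C9, C6-C4 and C7-C8 each drop to a single bond. The shape of the transition state is exo.

How high is the barrier of this one saddle point? That question has no answer until a convention is fixed. Here it is: what follows is electronic energy at ωB97M-V/def2-TZVP on geometries from B3LYP-D3(BJ)/def2-SVP in the gas phase wherever nothing else is named, with each barrier counted from the separated molecules. Under that convention the calculation finds a 19.5 kcal/mol barrier in electronic energy above the separated molecules at ωB97M-V/def2-TZVP//B3LYP-D3(BJ)/def2-SVP in the gas phase.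

What does the kind of energy do to this figure? Zero-point energy is the vibrational energy that a molecule keeps even in its lowest state. With it included, the climb comes out as a 21.5 kcal/mol barrier in electronic energy with zero-point energy above the separated molecules at ωB97M-V/def2-TZVP//B3LYP-D3(BJ)/def2-SVP in the gas phase. Next in line is the enthalpy, where the computed value is a 20.5 kcal/mol barrier in enthalpy above the separated molecules at ωB97M-V/def2-TZVP//B3LYP-D3(BJ)/def2-SVP in the gas phase. And the free energy? The same saddle point now stands for a 34.7 kcal/mol barrier in free energy (harmonic, 1 atm) above the separated molecules at ωB97M-V/def2-TZVP//B3LYP-D3(BJ)/def2-SVP in the gas phase. How are the low modes handled? Treated after Grimme, they leave a 34.9 kcal/mol barrier in free energy (low modes after Grimme, 1 atm) above the separated molecules at ωB97M-V/def2-TZVP//B3LYP-D3(BJ)/def2-SVP in the gas phase. Which standard state is meant? Changing it while keeping that treatment yields a 33.0 kcal/mol barrier in free energy (low modes after Grimme, 1 M) above the separated molecules at ωB97M-V/def2-TZVP//B3LYP-D3(BJ)/def2-SVP in the gas phase.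

One question remains: from where is the count taken? Is there a second starting point for two molecules that meet on the way to the saddle point? The optimised structures supply one, and the result is a 20.8 kcal/mol barrier in electronic energy above the complex of the two partners at ωB97M-V/def2-TZVP//B3LYP-D3(BJ)/def2-SVP in the gas phase. In free energy the same zero gives a 26.9 kcal/mol barrier in free energy (harmonic, 1 atm) above the complex of the two partners at ωB97M-V/def2-TZVP//B3LYP-D3(BJ)/def2-SVP in the gas phase. How far apart do the two zeros lie on the geometry's own level? There, counted from the complex of the two partners the barrier in electronic energy at B3LYP-D3(BJ)/def2-SVP in the gas phase is 2.8 kcal/mol higher than counted from the separated molecules. One caution: in a basis of this size each partner borrows the other's basis functions once the two are close, which lowers the complex and the transition state by a few kcal/mol against the separated molecules (basis-set superposition).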